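`CCC[Si:3](C)(C)[N:1](C)[C:8](C)=[O:2]`

Si3-O2 to make, Si3-N1 to break: `CCC[Si:3](C)(C)[N:1](C)[C:8](C)=[O:2]>>CCC[Si:3](C)(C)[O:2]/[C:8](C)=[N:1]/C`. The step drawn here, read from left to right, is a 1,3-shift of a silyl group from nitrogen to oxygen.

The molecule on the left is an amide of acetic acid. Its nitrogen, N1, has three partners: a methyl group, the carbonyl carbon C8 and the silicon Si3. C8 carries a methyl group of its own and a double bond to O2, and O2 is bonded to nothing else. Si3 has four partners: two methyl groups, a straight propyl chain and N1. The molecule on the right is a silyl imidate with the same atoms in a new arrangement, an isomer of the amide. Both molecules are neutral and open-chain. Si3 is tied to the rest of the molecule through N1 on the left and through O2 on the right. On the right, O2 is a bridging oxygen between Si3 and C8. C8-O2 drops to a single bond and N1-C8 rises to a double bond. N1 now has two partners, C8 and its methyl group. C8 has three partners: O2, N1 and its methyl group.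

The comparison is of electronic energies in the gas phase; one set of geometries, optimised at B3LYP-D3(BJ)/def2-SVP, serves both levels; each reaction energy is taken between the reactant and the product, each at its lowest located minimum. This step's reaction energy is 2.2 kcal/mol at M06-2X/def2-TZVP and 2.6 kcal/mol at ωB97M-V/def2-TZVP: a shift of +0.4 kcal/mol. Within the class, over 198 counted steps, the median shift is +0.9 kcal/mol and eight of ten fall between +0.5 kcal/mol and +1.4 kcal/mol; among those counted, this step lies under that span. With a further step of this class in hand, add 0.9 kcal/mol to its reaction energy at M06-2X/def2-TZVP to estimate the one at ωB97M-V/def2-TZVP; 0.5 kcal/mol is the margin, that span's farthest reach from its median; such a margin covers the move from one level to the other and says nothing of the error left at the second. On this step: 2.2 kcal/mol plus 0.9 kcal/mol gives 3.1 kcal/mol, where ωB97M-V/def2-TZVP gives 2.6 kcal/mol; the two values lie 0.5 kcal/mol apart, inside the margin; since the margin is the span's longer side, a step beyond the end nearer the median can still lie inside it.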